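A: The forecaster thought at once of a shift of one carbon along the isocyano group. `C=[C:2](C=O)[N+:5]#[C-:1]>>C=[C:2](C=O)[C:1]#[N:5]` is the step. C2 carries the methylene end, the aldehyde group and the isocyano nitrogen N5. In the product `C=[C:2]([C:1]#[N:5])C=O` the same carbon carries the cyano carbon C1.

B: So what has to change, as drawn?

A: C2-N5 breaks and C2-C1 forms. The link from C1 to N5 is drawn triple on both sides. The reacting atoms make a ring of three atoms at the saddle point.

B: How did the forecaster picture that ring?

A: The forecaster pictured C2 bridging C1 and N5, and it reasoned that both partial bonds would be stretched beyond normal single bonds. It expected the forming bond to be the longer of the two, because it thought the carbon end larger and the new bond still unfinished.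

B: And the height of the barrier?

A: The forecaster reasoned that the shift should be costly, since C2 would have to give up its bond to nitrogen while the bond to carbon was still weak. It thought that bending the isocyano unit would add to the cost. A trigonal carbon with an aldehyde group was expected to migrate somewhat more readily than a saturated one, but the forecaster judged that the cost of the bridge would decide the matter.

B: Where on the path did it place the saddle point?

A: The forecaster argued that the greater stability it assumed for the nitrile should pull the saddle point toward the reactant. It also reasoned that a bridge would by its nature be roughly symmetric, and it guessed central.

B: Then the optimised geometry. What happens to the breaking bond?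

A: The reactant minimum has a C2-N5 distance of 1.38 Å at the reactant end of the path, and at the saddle point there is a C2-N5 distance of 1.76 Å at the transition state. On that stretched bond, the forecast of 1.78 Å for C2-N5 is 0.02 Å longer than the calculated value and counts as a hit.

B: And the bond to C1?

A: The optimised saddle point shows a C2-C1 distance of 1.65 Å, on the way to a C2-C1 distance of 1.43 Å at the product end of the path. The blind forecast of 1.83 Å for C2-C1 at the transition state is 0.18 Å longer than the calculated value. The guess that the forming bond would be the longer of the two does not hold: at the saddle point it is the shorter.

B: Is it a true saddle point, and what moves in it?

A: It has a single imaginary frequency of 398i cm-1. In that mode C2-N5 makes up 74% of the stretching of the two forming and breaking bonds in the imaginary mode.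

B: How far have the bonds come? Say what is counted.

A: For that, the charges are IAO charges and the bond orders are of Wiberg's kind, in the IAO basis, at B3LYP-D3(BJ)/def2-SVP. Counted so, C2-C1 has covered 59% of the way to its product bond order at the transition state, and C2-N5 has covered 56% of the way to its product bond order. Over both, the two forming and breaking bonds have made 58% of their change in bond order on average. As for the place of the saddle point, the blind forecast that the transition state would be central holds: the saddle point is central.

B: Does anything interrupt the path?

A: Along the path the bonds change in one stage.

B: Now the energies. On what footing?

A: Throughout, the level is ωB97M-V/def2-TZVP//B3LYP-D3(BJ)/def2-SVP in the gas phase and the energies are given in electronic energy, unless something else is named; a barrier is counted from the minimum at the reactant end of the path. The step ends with a -19.0 kcal/mol reaction energy in electronic energy between the minima at the two ends of the path at ωB97M-V/def2-TZVP//B3LYP-D3(BJ)/def2-SVP in the gas phase.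

B: And the climb, at each functional?

A: On the geometry's own footing the calculation finds a 42.0 kcal/mol barrier in electronic energy above the minimum at the reactant end of the path at B3LYP-D3(BJ)/def2-SVP in the gas phase. A second functional yields a 37.4 kcal/mol barrier in electronic energy above the minimum at the reactant end of the path at M06-2X/def2-TZVP//B3LYP-D3(BJ)/def2-SVP in the gas phase. The reference value is a 36.6 kcal/mol barrier in electronic energy above the minimum at the reactant end of the path at ωB97M-V/def2-TZVP//B3LYP-D3(BJ)/def2-SVP in the gas phase.

B: Set against that value?

A: The blind forecast of 38.0 kcal/mol for the barrier in electronic energy above the minimum at the reactant end of the path at ωB97M-V/def2-TZVP//B3LYP-D3(BJ)/def2-SVP in the gas phase lies 1.4 kcal/mol over the calculated value and counts as a hit.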